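`CC(/C=C/C(=O)C1=C(O)CN(C)C1=O)=C\[CH2:3][CH:5]1[CH2:4][CH2:2][CH2:7][CH2:1][CH2:6]1`

The methyl-bearing diene, the ketone behind it and the nitrogen ring with its enol hydroxyl and ring carbonyl keep their places on both sides of the step, and all the motion lies in the saturated ring C5-C4-C2-C7-C1-C6 at the far end of the side chain: `CC(/C=C/C(=O)C1=C(O)CN(C)C1=O)=C\[CH2:3][CH:5]1[CH2:4][CH2:2][CH2:7][CH2:1][CH2:6]1`. No bond forms or breaks: this is a cyclohexane ring passing out of its chair. The moving ring contains carbon atoms alone, and its one branch point is C5, which carries the methylene carbon C3 and, through it, the diene and everything beyond. The energies and geometries are those of OrbMol v2, which is a neural network potential. C4 and C6 flank C5, C2 and C1 follow them on either side, and C7 lies across the ring from C5. Each of these five ring carbons bears two hydrogens and no other group. The drawing leaves several matters open. Where does C3 stand on C5 at the outset? Into which shape does the ring fold? How far does its puckering change along the way? What does the passage cost, and where does the step end relative to its start? In the chair, C3 on C5 is axial. The path starts from this chair, which need not be the lower one. A chair stands at the start and a twist-boat at the end. The total pucker of the ring goes from 0.54 Å in the chair to 0.58 Å at the saddle and to 0.78 Å in the twist-boat. Throughout these changes C3 stays bonded to C5, and the side chain travels with it. The zero is the first minimum, with gas-phase electronic energy, unless said otherwise. The climb to the transition state demands a barrier of 8.2 kcal/mol in electronic energy, and the thermal treatment leaves 8.1 kcal/mol as the free energy of activation at 298 K (Grimme's treatment of low modes). The path was traced from one starting conformer. The step ends 2.7 kcal/mol above its start in electronic energy, and the free energy of the step at 298 K comes to 2.3 kcal/mol. The potential was built to copy ωB97M-V/def2-TZVPD. The twist-boat faces a return barrier of 5.5 kcal/mol in electronic energy. This is the first leg of a ring inversion; the way on to the other chair was not computed.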